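`[H]/N=[C:2](/C)[C:4](=O)/[CH:1]=[C:5](/C)O`

I start with the ring of four atoms in which the bonds change: C1, C2, C4 and C5. Here is the step as drawn: `[H]/N=[C:2](/C)[C:4](=O)/[CH:1]=[C:5](/C)O>>[H]/N=[C:2](/C)[C:5](C)(O)[CH:1]=[C:4]=O`.

I read the left side atom by atom. C2 carries a methyl group and a double bond to nitrogen, and the nitrogen carries a hydrogen. C2 is bonded to C4. C4 carries the carbonyl oxygen and is bonded to C1. C1 has a double bond to C5. C5 carries a methyl group and a hydroxyl group.

Now the right side. C2 keeps its methyl group and its double bond to nitrogen, but its carbon neighbour is now C5. C5 has four single bonds: to C2, to C1, to its methyl group and to its hydroxyl group. C4 has double bonds to C1 and to oxygen.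

I write down the changes. C5-C2 forms. C4-C2 breaks. C4-C1 rises to a double bond. C5-C1 drops to a single bond. C2 is the atom that changes neighbour, and C1 stays bonded to both C4 and C5. These four bonds are the four sides of the ring I began with.

Two conventions come next, and I fix them once. Barriers are counted from the minimum at the reactant end of the path; unless something else is named they are given in electronic energy, in the gas phase, at B3LYP-D3(BJ)/def2-SVP. The charges are IAO charges and the bond orders are of Wiberg's kind, in the IAO basis.

Now the height. How high is the barrier for this shift of C2? The calculation arrives at a barrier of 69.9 kcal/mol in electronic energy above the minimum at the reactant end of the path at B3LYP-D3(BJ)/def2-SVP in the gas phase. Beside it the calculation also has a barrier of 72.9 kcal/mol in electronic energy above the minimum at the reactant end of the path at ωB97M-V/def2-TZVP//B3LYP-D3(BJ)/def2-SVP in the gas phase. I keep both numbers and move along the path.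

Where does the transition state lie? The transition state lies at 37% of the stretch of the path in which the bonds change. Judged by how far the bond changes have come, the transition state is early. I note one thing more. Along the path the bonds change in one stage.

Now I look at C2 and its two neighbours in the ring, C4 and C5. At 37% of the stretch of the path in which the bonds change the electronic energy at B3LYP-D3(BJ)/def2-SVP in the gas phase is 69.9 kcal/mol above the minimum at the reactant end of the path, with C5-C2 at 2.17 Å (bond order 0.31), C4-C2 at 1.82 Å (0.54).

I stay with C2, C4 and C5 and go on along the path. At 97% of that stretch the energy is 28.1 kcal/mol, with C5-C2 at 1.71 Å (bond order 0.86), C4-C2 at 2.35 Å (0.04). At 97% of that stretch the path is not yet at its end: the energy there lies 15.6 kcal/mol above the minimum at the product end of the path. The calculation finds a reaction energy in electronic energy between the minima at the two ends of the path at B3LYP-D3(BJ)/def2-SVP in the gas phase that comes to 12.5 kcal/mol.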